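In `CO/[CH:2]=[CH:4]/[CH:3]=[CH:9]/C.N#C[C:5]#[CH:8]>>CO[C@@H:2]1[CH:4]=[CH:3][C@H:9](C)[C:5](C#N)=[CH:8]1`, which bonds have to be made and broken, and does anything beyond C9-C5 and C2-C8 change?

The step drawn here, read from left to right, is a Diels-Alder reaction with an alkyne as the dienophile.

Start with the two you named: C9-C5 and C2-C8 are the new bonds on the product side. No link between two atoms is lost. C2-C4 drops to a single bond, and C9-C3 drops to a single bond as well, while C3-C4 rises to a double bond. C5-C8 is a triple bond on the left and a double bond on the right.

Now the molecules. The diene `C/[CH:9]=[CH:3]/[CH:4]=[CH:2]/OC` is a chain of five carbons, with a methoxy group on its end atom C2 and a methyl group on C9 at the far end of the diene unit. The alkyne `[CH:8]#[C:5]C#N` has a hydrogen on C8 and a cyano group on C5. On the right stands a single molecule, `CO[C@@H:2]1[CH:4]=[CH:3][C@H:9](C)[C:5](C#N)=[CH:8]1`, whose six-membered ring is made up of C2, C4, C3, C9, C5 and C8. In that ring, C2 carries the methoxy group and a hydrogen, and C9 carries the methyl group and a hydrogen; each of these two atoms is a stereocentre as drawn. The cyano group on C5 stands next to the methyl group on C9, and the hydrogen on C8 stands next to the methoxy group on C2.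

Electronic energies in the gas phase are used throughout; both levels are run on one set of geometries, from B3LYP-D3(BJ)/def2-SVP; by reaction energy is meant the difference between the separate, relaxed molecules of the two sides. For this step the calculation gives a reaction energy of -59.1 kcal/mol at B3LYP-D3(BJ)/def2-SVP and of -53.8 kcal/mol at B3LYP-D3(BJ)/def2-TZVP: a shift of +5.3 kcal/mol. For this class (121 counted steps), the shift has its median at +5.7 kcal/mol; +4.9 kcal/mol to +8.3 kcal/mol holds eight of ten; among those counted, this step lies inside that span. On a further step of the class, add 5.7 kcal/mol to the value at B3LYP-D3(BJ)/def2-SVP, and the result estimates that step's reaction energy at B3LYP-D3(BJ)/def2-TZVP, usually to within 2.6 kcal/mol, as far as that span reaches from the median; that margin is on the change of level alone. On this step: -59.1 kcal/mol plus 5.7 kcal/mol gives -53.4 kcal/mol; at B3LYP-D3(BJ)/def2-TZVP the calculation gives -53.8 kcal/mol, a gap of 0.4 kcal/mol, inside the margin.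

How often such an estimate holds was counted on some computed cases of the class; for further cases it may hold less often.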